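I start from what is drawn: `CC(C)(c1cccc(F)c1)[C:2]#[CH:4].C[B:1](Cl)[Cl:5]>>CC(C)(c1cccc(F)c1)/[C:2](=[CH:4]/[B:1](C)Cl)[Cl:5]`. I read the alkyne first. C4 is the terminal carbon and carries one hydrogen. C2 is its neighbour, and it is bonded to a carbon with two methyl groups and a fluorophenyl ring, the fluorine sitting meta on that ring. Now the boron partner. B1 carries a methyl group, Cl5 and a second chlorine. On the right, B1 keeps the methyl group and the second chlorine. C4-B1 forms. C2-Cl5 forms. B1-Cl5 breaks. C4-C2 is drawn triple on the left and double on the right.

As drawn, from left to right, this step is a haloboration of an alkyne, boron and the halogen adding to one side over four centres.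

So I have one saddle point to think about. How high is it? Is that height one number or several? What does each number count?

I settle the convention now: energies are given in electronic energy at ωB97M-V/def2-TZVP//B3LYP-D3(BJ)/def2-SVP in the gas phase and a barrier is counted from the separated molecules, unless something else is named. The calculation finds a barrier that comes to 12.4 kcal/mol in electronic energy above the separated molecules at ωB97M-V/def2-TZVP//B3LYP-D3(BJ)/def2-SVP in the gas phase. That is my starting point, the bare electronic energy.

I go on to the next kind of energy. With zero-point energy, the step has a barrier that comes to 13.2 kcal/mol in electronic energy with zero-point energy above the separated molecules at ωB97M-V/def2-TZVP//B3LYP-D3(BJ)/def2-SVP in the gas phase. Enthalpy comes next, and here I note a barrier that comes to 12.7 kcal/mol in enthalpy above the separated molecules at ωB97M-V/def2-TZVP//B3LYP-D3(BJ)/def2-SVP in the gas phase.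

Then I reach the quantity that enters the rate constant, the reversible work of carrying the reactants from their standard states to the saddle point at fixed temperature and pressure. In the harmonic treatment, I write down a barrier that comes to 27.0 kcal/mol in free energy (harmonic, 1 atm) above the separated molecules at ωB97M-V/def2-TZVP//B3LYP-D3(BJ)/def2-SVP in the gas phase. I also look at the shift on its own. At B3LYP-D3(BJ)/def2-SVP in the gas phase, free energy (harmonic, 1 atm) in place of electronic energy raises the barrier, counted from the separated molecules, by 14.6 kcal/mol.

What happens when the low modes get their own treatment? Here I take a barrier that comes to 27.7 kcal/mol in free energy (low modes after Grimme, 1 atm) above the separated molecules at ωB97M-V/def2-TZVP//B3LYP-D3(BJ)/def2-SVP in the gas phase.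

One choice remains, the standard state. For the harmonic case, I now have a barrier that comes to 25.1 kcal/mol in free energy (harmonic, 1 M) above the separated molecules at ωB97M-V/def2-TZVP//B3LYP-D3(BJ)/def2-SVP in the gas phase. For the low-mode case, I arrive at a barrier that comes to 25.8 kcal/mol in free energy (low modes after Grimme, 1 M) above the separated molecules at ωB97M-V/def2-TZVP//B3LYP-D3(BJ)/def2-SVP in the gas phase. I check this shift on its own as well. At B3LYP-D3(BJ)/def2-SVP in the gas phase, free energy (low modes after Grimme, 1 M) in place of electronic energy raises the barrier, counted from the separated molecules, by 13.4 kcal/mol.

Where does the step lead? The step has a reaction energy that comes to -11.6 kcal/mol in electronic energy between the minima at the two ends of the path at ωB97M-V/def2-TZVP//B3LYP-D3(BJ)/def2-SVP in the gas phase. The path shows a reaction energy that comes to -12.6 kcal/mol in electronic energy between the minima at the two ends of the path at B3LYP-D3(BJ)/def2-SVP in the gas phase.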